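Let us put the step on the board: `CC[C:1](=[O:6])[N:7](C)[Si:4](C)(C)C>>CC/[C:1]([O:6][Si:4](C)(C)C)=[N:7]\C`. We start with what sits around the reacting atoms. On the left, C1 carries an ethyl group and a double bond to O6. N7 is bonded to C1 and carries a methyl group. N7 also carries silicon, and Si4 bears three methyl groups of its own. On the right, Si4 sits on O6, N7 still has its methyl group and C1 still has its ethyl group. As drawn, from left to right, this step is a 1,3-shift of a silyl group from nitrogen to oxygen. So we can count what has to change. One bond forms and one breaks: Si4-O6 forms and Si4-N7 breaks. In the same step C1-O6 drops to a single bond and N7-C1 rises to a double bond.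

Before any number, let us hear a forecaster who had only the drawings. The forecaster pictured silicon bridging nitrogen and oxygen at the saddle point. It reasoned that silicon would tolerate that arrangement well. It also reasoned that the angle at silicon would have to close up tightly and keep a barrier in place. The forecaster expected the partial loss of amide delocalisation to push the barrier up further. For the end of the step, the forecaster reasoned that the silicon-oxygen bond would be stronger than the silicon-nitrogen bond. It argued that the delocalisation in the reactant would pull the other way. It concluded that these effects would roughly cancel and leave the step mildly exothermic.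

Now the board needs numbers, and numbers need a convention. Unless something else is named, an energy here is an electronic energy at ωB97M-V/def2-TZVP on geometries from B3LYP-D3(BJ)/def2-SVP in the gas phase, and a barrier is counted from the reactant at its lowest located minimum. How high is the saddle point? The calculation finds a barrier of 16.2 kcal/mol in electronic energy above the reactant at its lowest located minimum at ωB97M-V/def2-TZVP//B3LYP-D3(BJ)/def2-SVP in the gas phase. On the climb, the blind forecast of 28.0 kcal/mol for the barrier in electronic energy above the reactant at its lowest located minimum at ωB97M-V/def2-TZVP//B3LYP-D3(BJ)/def2-SVP in the gas phase came out 11.8 kcal/mol too high.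

Does the count depend on where we put the zero? The minimum at the reactant end of the path is a starting point of its own, and from it the climb comes out as a barrier of 16.2 kcal/mol in electronic energy above the minimum at the reactant end of the path at ωB97M-V/def2-TZVP//B3LYP-D3(BJ)/def2-SVP in the gas phase.

Next we leave the structures alone and change only the method that prices them. Keeping the structures of the saddle point and of the minima on both sides as B3LYP-D3(BJ)/def2-SVP gave them, the barrier in electronic energy above the reactant at its lowest located minimum in the gas phase is 18.3 kcal/mol at B3LYP-D3(BJ)/def2-SVP, 17.1 kcal/mol at B3LYP-D3(BJ)/6-31G(d), 17.7 kcal/mol at B3LYP-D3(BJ)/def2-TZVP, 17.7 kcal/mol at M06-2X/def2-TZVP and 16.2 kcal/mol at ωB97M-V/def2-TZVP. Each of these can be set against the level that made the geometries. Taking the alternatives in turn, going from B3LYP-D3(BJ)/def2-SVP to B3LYP-D3(BJ)/6-31G(d)//B3LYP-D3(BJ)/def2-SVP, in electronic energy in the gas phase, lowers the barrier, counted from the reactant at its lowest located minimum, by 1.2 kcal/mol. Then going from B3LYP-D3(BJ)/def2-SVP to B3LYP-D3(BJ)/def2-TZVP//B3LYP-D3(BJ)/def2-SVP, in electronic energy in the gas phase, moves the barrier, counted from the reactant at its lowest located minimum, by 0.6 kcal/mol, which counts as about the same. Alongside it, going from B3LYP-D3(BJ)/def2-SVP to M06-2X/def2-TZVP//B3LYP-D3(BJ)/def2-SVP, in electronic energy in the gas phase, moves the barrier, counted from the reactant at its lowest located minimum, by 0.6 kcal/mol, which counts as about the same.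

Where does the step lead? We write down a reaction energy of 3.3 kcal/mol in electronic energy between the minima at the two ends of the path at ωB97M-V/def2-TZVP//B3LYP-D3(BJ)/def2-SVP in the gas phase. We add a reaction energy of 3.3 kcal/mol in electronic energy between the separate, relaxed molecules of the two sides at ωB97M-V/def2-TZVP//B3LYP-D3(BJ)/def2-SVP in the gas phase. We also note a reaction energy of 4.9 kcal/mol in electronic energy between the minima at the two ends of the path at B3LYP-D3(BJ)/def2-SVP in the gas phase. The blind forecast of -2.0 kcal/mol for the reaction energy in electronic energy between the separate, relaxed molecules of the two sides at ωB97M-V/def2-TZVP//B3LYP-D3(BJ)/def2-SVP in the gas phase came out 5.3 kcal/mol too low.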